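`COC[N:9]=[N+:1]=[N-:6].O=S(=O)(c1ccc(Cl)cc1)[C:8]#[N:2]`

A methoxymethyl group sits on N9 of the azide, and N6 stands at the open end of the nitrogen chain N9, N1, N6. In the other molecule, a sulfonyl group bearing a chlorophenyl ring sits on C8 of the cyano group, and N2 at the other end of that group carries no substituent. The reaction as drawn is `COC[N:9]=[N+:1]=[N-:6].O=S(=O)(c1ccc(Cl)cc1)[C:8]#[N:2]>>COC[n:9]1[n:1][n:6][n:2][c:8]1S(=O)(=O)c1ccc(Cl)cc1`. As drawn, from left to right, this step is a 1,3-dipolar cycloaddition of an organic azide to a cyano group. The bonds that form are N9-C8 and N6-N2, which join the two ends of the azide chain to the two atoms of the cyano group. The product `COC[n:9]1[n:1][n:6][n:2][c:8]1S(=O)(=O)c1ccc(Cl)cc1` carries the methoxymethyl group on N9 and the sulfonyl group on C8, now neighbours in one ring. The ring of the product has five atoms: four nitrogens and one carbon.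

The structures leave the height of the path between these two ends open. How high does the saddle point lie? From which starting point is that height to be counted, and how far does the answer move with the level of theory? One and the same saddle point stands behind all that comes next; what varies is the zero and the level.

The setting, unless another is named: electronic energy, ωB97M-V/def2-TZVP//B3LYP-D3(BJ)/def2-SVP, the gas phase, with a barrier measured from the separated molecules. For the step as drawn, the calculation arrives at a 15.1 kcal/mol barrier at ωB97M-V/def2-TZVP//B3LYP-D3(BJ)/def2-SVP in the gas phase, in electronic energy, above the separated molecules. The two partners also meet in a complex at the reactant end of the path, and this minimum offers a second zero. The same saddle point then carries a 20.4 kcal/mol barrier at ωB97M-V/def2-TZVP//B3LYP-D3(BJ)/def2-SVP in the gas phase, in electronic energy, above the complex of the two partners. How far apart do the two zeros lie?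

Counted from the complex of the two partners the barrier in electronic energy at B3LYP-D3(BJ)/def2-SVP in the gas phase is 9.9 kcal/mol higher than counted from the separated molecules. The depth of the complex is no sharp number here: in a double-zeta basis close partners borrow each other's basis functions, and that lowers both the complex and the transition state by a few kcal/mol against the separated molecules.

What does the level of theory do to the height, with the geometries held fixed? One set of structures, the saddle point and the minima on both sides as optimised at B3LYP-D3(BJ)/def2-SVP, gives a barrier in electronic energy above the separated molecules in the gas phase of 6.5 kcal/mol at B3LYP-D3(BJ)/def2-SVP, 15.8 kcal/mol at B3LYP/6-31G(d), 14.1 kcal/mol at B3LYP-D3(BJ)/def2-TZVP, 12.9 kcal/mol at PBE0-D3(BJ)/def2-TZVP and 15.1 kcal/mol at ωB97M-V/def2-TZVP. Taking these in turn, with B3LYP-D3(BJ)/def2-SVP as the reference, B3LYP/6-31G(d)//B3LYP-D3(BJ)/def2-SVP gives a barrier, counted from the separated molecules, that is 9.3 kcal/mol higher, in electronic energy in the gas phase. Next, with B3LYP-D3(BJ)/def2-SVP as the reference, B3LYP-D3(BJ)/def2-TZVP//B3LYP-D3(BJ)/def2-SVP gives a barrier, counted from the separated molecules, that is 7.6 kcal/mol higher, in electronic energy in the gas phase. Then, with B3LYP-D3(BJ)/def2-SVP as the reference, PBE0-D3(BJ)/def2-TZVP//B3LYP-D3(BJ)/def2-SVP gives a barrier, counted from the separated molecules, that is 6.4 kcal/mol higher, in electronic energy in the gas phase.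

Where does the step lead? The path ends at the ring product. The step has a -31.6 kcal/mol reaction energy at B3LYP-D3(BJ)/def2-SVP in the gas phase, in electronic energy, between the minima at the two ends of the path. The step shows a -34.2 kcal/mol reaction energy at ωB97M-V/def2-TZVP//B3LYP-D3(BJ)/def2-SVP in the gas phase, in electronic energy, between the minima at the two ends of the path.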